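How do I walk through this step, from the drawn structures to the energies along its path?

Take it slowly, and begin with the drawing. Here is the reaction: `c1ccc([N+:1](=[CH2:9])[O-:2])cc1.CNC(=O)[CH:3]=[CH2:8]>>CNC(=O)[C@H:3]1[CH2:9][N:1](c2ccccc2)[O:2][CH2:8]1`. In the left-hand molecule, N1 carries a phenyl ring and O2, and a double bond joins it to C9, a methylene end. N1 bears the formal positive charge and O2 the formal negative one. In the other molecule, a double bond joins C3 to C8. C3 carries one hydrogen and the methylcarbamoyl group: the carbonyl carbon of that group is bonded to C3, and its nitrogen carries a methyl group. C8 is a methylene end with no other group on it.

As drawn, from left to right, this step is a 1,3-dipolar cycloaddition of a nitrone to an alkene.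

Now compare the two sides of the drawing. Two bonds form: C9-C3 and O2-C8. C9-N1 drops to a single bond, and C3-C8 drops to a single bond. The drawn product contains a five-membered ring. Walking round it, you meet C3, C9, N1, O2, C8 and then C3 again. The phenyl ring stays on N1, and the methylcarbamoyl group stays on C3.

That is what the drawing can tell us, and from here on we need the calculation. The setting, unless another is named: electronic energy, B3LYP-D3(BJ)/def2-SVP, the gas phase, with a barrier measured from the complex of the two partners. Also, by bond order is meant the Wiberg bond order in the IAO basis. The path runs in one stage.

Keep your eye on the atom pairs C9 and C3, and O2 and C8: once 2% of the stretch of the path in which the bonds change lies behind, the electronic energy at B3LYP-D3(BJ)/def2-SVP in the gas phase has come to 5.6 kcal/mol above the complex of the two partners; C9-C3 measures 2.82 Å (bond order 0.05), O2-C8 measures 2.65 Å (0.06).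

Where does the transition state lie? The transition state lies at 52% of the stretch of the path in which the bonds change. Its shape in the calculation is endo and s-trans: the non-reacting carbonyl group on C3 has its oxygen on the side of its bond to C3 away from the double bond C3-C8.

How high does the path climb to reach it? The climb comes out as a barrier of 12.6 kcal/mol in electronic energy above the complex of the two partners at B3LYP-D3(BJ)/def2-SVP in the gas phase. Beside that value stands a barrier of 15.9 kcal/mol in electronic energy above the complex of the two partners at ωB97M-V/def2-TZVP//B3LYP-D3(BJ)/def2-SVP in the gas phase.

How far have the two forming bonds come at that point? At the transition state the two forming bonds stand, on average, at 37% of their change in bond order; under 40% counts as early and over 60% as late, so it is early; the per cent of the stretch measures something else, the place on the way.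

Now look once more at C9-C3 and O2-C8: once 73% of the stretch of the path in which the bonds change lies behind, the electronic energy at B3LYP-D3(BJ)/def2-SVP in the gas phase has come to 5.6 kcal/mol above the complex of the two partners; C9-C3 measures 1.91 Å (bond order 0.69), O2-C8 measures 1.89 Å (0.63).

At 73% of that stretch the path is not yet at its end: the energy there lies 29.1 kcal/mol above the minimum at the product end of the path. The calculation gives a reaction energy that comes to -23.5 kcal/mol in electronic energy between the minima at the two ends of the path at B3LYP-D3(BJ)/def2-SVP in the gas phase.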